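I start with what is drawn. The first partner is `CC(C)[O-:1]`. O1 carries the formal negative charge and sits on a carbon that bears two methyl groups. The second partner is `CC1(C)[CH2:3][O:9]1`, a ring of three atoms. One ring carbon carries two methyl groups. The other ring carbon is C3, a methylene, and the ring oxygen is O9.

Now the product, `CC(C)[O:1][CH2:3]C(C)(C)[O-:9]`. O1 is joined to C3 there. O9 has kept only its link to the carbon with the two methyl groups, and the formal negative charge now stands on O9. I read off the changes. O1-C3 forms. C3-O9 breaks. The ring opens at its methylene end. That is the whole list: one bond made, one bond lost, the charge handed from one oxygen to the other.

What is open? How high is the climb? Where on the path does the transition state lie? Do the two bonds change in one go or in separate stages? Where does each bond reach the midpoint of its change?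

I need conventions before I touch any number. For the energies, what follows is electronic energy at B3LYP-D3(BJ)/ma-def2-SVP (with p functions on hydrogen) in a conductor-like polarizable continuum model of methanol wherever nothing else is named, with each barrier counted from the complex of the two partners; the geometries were optimised in that medium too. For the bonding, charges are IAO charges and bond orders are Wiberg bond orders in the IAO basis.

I walk the path from the reactant end. I watch two things at C3: its distance to the incoming O1 and its hold on the ring oxygen O9. I stop on the climb, where, in the calculation, 28% into the stretch of the path in which the bonds change, the electronic energy at B3LYP-D3(BJ)/ma-def2-SVP (with p functions on hydrogen) in a conductor-like polarizable continuum model of methanol stands at 12.2 kcal/mol above the complex of the two partners; O1-C3 is 2.28 Å long (bond order 0.15), C3-O9 is 1.65 Å long (0.72).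

Where is the top from here? The optimised saddle point answers that: the transition state lies at 40% of the stretch of the path in which the bonds change. By the computed bond orders, judged by how far the bond changes have come, the transition state is early.

Next, the shape of the change. I ask whether anything separates the making from the losing. Along the path the bonds change in one stage. For the new bond, O1-C3 reaches half of its change at 57% of the stretch of the path in which the bonds change. For the ring bond, C3-O9 reaches half of its change at 47% of that stretch.

I go on past the top. Same two things to watch at C3, now on the product side. I also want to know where the energy stands relative to my zero. At this second stop, 77% into the stretch of the path in which the bonds change, the electronic energy at B3LYP-D3(BJ)/ma-def2-SVP (with p functions on hydrogen) in a conductor-like polarizable continuum model of methanol stands at 0.0 kcal/mol above the complex of the two partners; O1-C3 is 1.78 Å long (bond order 0.70), C3-O9 is 2.12 Å long (0.19).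

Last question: the height of the climb itself. The path's own level yields a barrier of 14.1 kcal/mol in electronic energy above the complex of the two partners at B3LYP-D3(BJ)/ma-def2-SVP (with p functions on hydrogen) in a conductor-like polarizable continuum model of methanol. A single-point energy on the same geometries gives a barrier of 15.1 kcal/mol in electronic energy above the complex of the two partners at ωB97M-V/def2-TZVP//B3LYP-D3(BJ)/ma-def2-SVP (with p functions on hydrogen) in a conductor-like polarizable continuum model of methanol.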